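What happens to the atoms in this step, and what do I allow for on the barrier of a next step of its kind?

Start with the drawing, `N[C@@H:9](O)[O:6][CH:7]=O>>N[C:9](O)=[O:6].O=[CH2:7]`, and with the groups on the reacting atoms: C9 carries an amino group, a hydroxyl group and H9, and its fourth bond runs to O6, while C7, the other neighbour of O6, carries a carbonyl oxygen and one hydrogen. In this step, as in every member of its class, a carbon-hydrogen bond forms, a carbon-hydrogen bond breaks, a carbon-oxygen bond breaks and a carbon-oxygen single bond becomes a double bond; the members are steps that start from one molecule, all from two public data sets and recomputed here. The sorting looks at the changing bonds and at which of them share an atom, at nothing beyond in the molecule; the members hold up to 9 non-hydrogen atoms.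

The reactant is one molecule, a formate ester, with O6 as its ester oxygen and C7 as its formyl carbon. With four different groups on it, C9 is a stereocentre as drawn. H9 is the hydrogen that changes partners: C9-H9 breaks and C7-H9 forms. C7-O6 breaks in the same step, and C9-O6 rises to a double bond. At the saddle point C7, O6, C9 and H9 make up a ring of four atoms. Two molecules come out. One is carbamic acid, in which C9 now has its double bond to O6 and is a stereocentre no longer. The other is formaldehyde, in which C7 now bears the former H9 as its second hydrogen.

Gas phase, electronic energies, barriers from the minimum at the reactant end of the path; the geometries come from B3LYP-D3(BJ)/def2-SVP. This step's barrier reads 56.2 kcal/mol at M06-2X/def2-TZVP and 54.7 kcal/mol at ωB97M-V/def2-TZVP, a move by -1.5 kcal/mol. Among the 64 steps of its class computed alike the median move is -2.3 kcal/mol; between -2.9 kcal/mol and -1.5 kcal/mol lie eight of ten: this step lies at the upper edge of that span. For a next step of this class computed alike, add the class's median to its barrier at M06-2X/def2-TZVP and allow 0.8 kcal/mol either way for the barrier at ωB97M-V/def2-TZVP: it held in eight of ten or more of these steps. If nothing is added, this step's barrier at M06-2X/def2-TZVP is 1.5 kcal/mol off the one at ωB97M-V/def2-TZVP; with the median added the sum reads 53.9 kcal/mol and misses by 0.8 kcal/mol: within the allowance. This step belongs to the 64 steps counted.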